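Which bonds have to be made and broken in `C[C:9](C)=[C:6]=O.C[C:3]#[CH:4]>>C[C:9]1(C)[C:6](=O)[C:3](C)=[CH:4]1`? C9-C4 and C6-C3 form, and nothing breaks as drawn. C9-C6 is double on the left and single on the right. C3-C4 is triple on the left and double on the right. C9 carries two methyl groups, C3 carries one, and C4 keeps its hydrogen. The drawn product has a ring of four carbons.

As drawn, from left to right, this step is a [2+2] cycloaddition of a ketene with an alkyne to a cyclobutenone.

So I have one saddle point to place. How high is it? Which number do I mean when I say the barrier? How far does that number move when I switch the kind of energy, and how far when I switch the level?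

Before any number, I fix the convention: the level is ωB97M-V/def2-TZVP//B3LYP-D3(BJ)/def2-SVP in the gas phase and the energies are given in electronic energy, unless something else is named; a barrier is counted from the separated molecules. I commit to that as my reference. The calculation gives a barrier of 29.3 kcal/mol in electronic energy above the separated molecules at ωB97M-V/def2-TZVP//B3LYP-D3(BJ)/def2-SVP in the gas phase.

Now I walk through the kinds of energy, one at a time. I add the zero-point energy and write down a barrier of 29.7 kcal/mol in electronic energy with zero-point energy above the separated molecules at ωB97M-V/def2-TZVP//B3LYP-D3(BJ)/def2-SVP in the gas phase. Enthalpy is the next kind, and for it I note a barrier of 29.0 kcal/mol in enthalpy above the separated molecules at ωB97M-V/def2-TZVP//B3LYP-D3(BJ)/def2-SVP in the gas phase.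

Then I go to free energy. The free energy of activation is the free energy of the saddle point minus that of the separated molecules, taken at a stated temperature and standard state. My starting entry here is a barrier of 40.8 kcal/mol in free energy (harmonic, 1 atm) above the separated molecules at ωB97M-V/def2-TZVP//B3LYP-D3(BJ)/def2-SVP in the gas phase. I treat the low modes differently and arrive at a barrier of 40.9 kcal/mol in free energy (low modes after Grimme, 1 atm) above the separated molecules at ωB97M-V/def2-TZVP//B3LYP-D3(BJ)/def2-SVP in the gas phase. I go back to the starting treatment, switch the standard state, and have a barrier of 38.9 kcal/mol in free energy (harmonic, 1 M) above the separated molecules at ωB97M-V/def2-TZVP//B3LYP-D3(BJ)/def2-SVP in the gas phase. With both switches in place, I write a barrier of 39.0 kcal/mol in free energy (low modes after Grimme, 1 M) above the separated molecules at ωB97M-V/def2-TZVP//B3LYP-D3(BJ)/def2-SVP in the gas phase.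

That settles the kinds of energy for me. Now I keep the geometries and switch the level, back in bare electronic energy. The barrier in electronic energy above the separated molecules in the gas phase, always with the saddle point and the minima on both sides as optimised at B3LYP-D3(BJ)/def2-SVP, comes to 22.9 kcal/mol at B3LYP-D3(BJ)/def2-SVP, 27.0 kcal/mol at B3LYP/6-31G(d), 25.8 kcal/mol at B3LYP-D3(BJ)/def2-TZVP, 26.8 kcal/mol at M06-2X/6-31G(d) and 29.3 kcal/mol at ωB97M-V/def2-TZVP.

I measure each one against the level of the geometry. I take the oldest-looking entry to begin with: set against B3LYP-D3(BJ)/def2-SVP, B3LYP/6-31G(d)//B3LYP-D3(BJ)/def2-SVP raises the barrier, counted from the separated molecules, by 4.1 kcal/mol, both in electronic energy in the gas phase. Next I keep the functional and switch the basis set: set against B3LYP-D3(BJ)/def2-SVP, B3LYP-D3(BJ)/def2-TZVP//B3LYP-D3(BJ)/def2-SVP raises the barrier, counted from the separated molecules, by 2.9 kcal/mol, both in electronic energy in the gas phase. Then I take the remaining one: set against B3LYP-D3(BJ)/def2-SVP, M06-2X/6-31G(d)//B3LYP-D3(BJ)/def2-SVP raises the barrier, counted from the separated molecules, by 3.9 kcal/mol, both in electronic energy in the gas phase.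

Last, I ask where the step leads. The geometry's level reports a reaction energy of -40.7 kcal/mol in electronic energy between the minima at the two ends of the path at B3LYP-D3(BJ)/def2-SVP in the gas phase. The step shows a reaction energy of -40.2 kcal/mol in electronic energy between the minima at the two ends of the path at ωB97M-V/def2-TZVP//B3LYP-D3(BJ)/def2-SVP in the gas phase.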